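`C[C:3](=[O:7])[SiH2:4]c1ccc(F)cc1`

On C3 of the reactant sit a methyl group, a doubly bonded O7 and Si4; Si4 in turn carries two hydrogens and a phenyl ring with fluorine para to silicon. The reaction as drawn is `C[C:3](=[O:7])[SiH2:4]c1ccc(F)cc1>>C[C:3][O:7][SiH2:4]c1ccc(F)cc1`. As drawn, from left to right, this step is a 1,2-shift of silicon from carbon to oxygen in an acylsilane. The reactant `C[C:3](=[O:7])[SiH2:4]c1ccc(F)cc1` is a carbonyl compound whose carbonyl carbon is bonded directly to silicon, and O7, a terminal oxygen, is bonded to C3 alone. Si4 passes from C3 to O7: the Si4-C3 bond breaks and the new Si4-O7 bond forms. The C3-O7 bond drops to a single bond. In the product `C[C:3][O:7][SiH2:4]c1ccc(F)cc1`, O7 is bonded to both C3 and Si4. C3 there has two neighbours, the methyl carbon and O7, and carries no hydrogen; it is a carbene carbon, drawn without a formal charge. All barriers rest on electronic energies from B3LYP-D3(BJ)/def2-SVP; the geometries are those optimised in the gas phase, and a solvent model enters by single-point energies on them; a barrier is counted from the reactant at its lowest located minimum. This step has a barrier of 34.8 kcal/mol in the gas phase and one of 35.3 kcal/mol in a conductor-like polarizable continuum model of toluene, a shift of +0.5 kcal/mol with the change of medium. Taking the 105 counted steps of the class together, the shifts centre on a median of +0.5 kcal/mol, with eight of ten inside +0.1 kcal/mol to +0.9 kcal/mol; this step, itself counted, lies within that span. Turning to a further step of this class, its barrier in the gas phase plus 0.5 kcal/mol stands for the one in the conductor-like model of toluene, the margin being 0.4 kcal/mol (so far does the span reach from its median); the margin speaks of the shift alone and leaves open whether the continuum model is right; the margin of this class is larger than half of its median shift (0.4 kcal/mol against 0.5 kcal/mol): in eight of ten counted steps the barrier shifts the same way, by +0.1 kcal/mol at one end and +0.9 kcal/mol at the other. For the step at hand, 34.8 kcal/mol plus 0.5 kcal/mol gives 35.3 kcal/mol, the very value computed in the conductor-like model of toluene, to the tenth; with nothing added the gap would be 0.5 kcal/mol. This step's gas-phase barrier is better taken from ωB97M-V/def2-TZVP, which on the same geometries gives 27.1 kcal/mol.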